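`FC(F)(F)[C@@H:6]([CH2:5][CH:2]=[CH2:8])[CH:3]=[CH2:4]`

The bonds that change lie among six carbon atoms, C4, C3, C6, C5, C2 and C8, and at the saddle point these reacting atoms form a ring of six in a chair shape. The reactant `FC(F)(F)[C@@H:6]([CH2:5][CH:2]=[CH2:8])[CH:3]=[CH2:4]` is an open chain. C6 carries the trifluoromethyl group, a vinyl group made of C3 and C4, and an allyl group that runs from C5 through C2 to C8. In the product `FC(F)(F)/[CH:6]=[CH:3]/[CH2:4][CH2:8][CH:2]=[CH2:5]` the two methylene ends have been joined and the trifluoromethyl group stands on a double bond.

Read off the drawn structures, the step is this. C8-C4 forms. C5-C6 breaks. C2-C5 rises to a double bond and C6-C3 rises to a double bond. C8-C2 drops to a single bond, and C3-C4 drops to a single bond. Two bonds shift in each allyl arm while one bond opens and another closes across the ring.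

The saddle point and the minima on both sides were optimised at B3LYP-D3(BJ)/def2-SVP in the gas phase; every other level enters as a single point on those geometries. Two questions remain open for this one case. How high is the barrier at each level? By how much does the number move when the level is changed? For the energies a convention is needed: what follows is electronic energy at B3LYP-D3(BJ)/def2-SVP in the gas phase wherever nothing else is named, with each barrier counted from the reactant at its lowest located minimum.

For the barrier, the calculation gives the following account: on the geometries optimised at B3LYP-D3(BJ)/def2-SVP, the saddle point's and those of the minima on both sides, the barrier in electronic energy above the reactant at its lowest located minimum in the gas phase comes to 34.2 kcal/mol at B3LYP/def2-SVP, 31.9 kcal/mol at B3LYP-D3(BJ)/def2-TZVP, 38.2 kcal/mol at ωB97M-V/def2-TZVP, 38.0 kcal/mol at ωB97X-D/6-311+G(d,p), 38.1 kcal/mol at ωB97X-D/def2-SVP and 31.8 kcal/mol at B3LYP-D3(BJ)/def2-SVP.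

The reaction energies deserve a paragraph of their own, as both sides contain two double bonds and the same number of single bonds. At the geometry's own level the calculation gives a reaction energy of 0.2 kcal/mol in electronic energy between the separate, relaxed molecules of the two sides at B3LYP-D3(BJ)/def2-SVP in the gas phase. With the dispersion term left out it gives a reaction energy of -1.0 kcal/mol in electronic energy between the separate, relaxed molecules of the two sides at B3LYP/def2-SVP//B3LYP-D3(BJ)/def2-SVP in the gas phase. The next entry is a reaction energy of -0.6 kcal/mol in electronic energy between the separate, relaxed molecules of the two sides at B3LYP-D3(BJ)/def2-TZVP//B3LYP-D3(BJ)/def2-SVP in the gas phase. The calculation then gives a reaction energy of 0.6 kcal/mol in electronic energy between the separate, relaxed molecules of the two sides at ωB97M-V/def2-TZVP//B3LYP-D3(BJ)/def2-SVP in the gas phase. There follow a reaction energy of 0.0 kcal/mol in electronic energy between the separate, relaxed molecules of the two sides at ωB97X-D/6-311+G(d,p)//B3LYP-D3(BJ)/def2-SVP in the gas phase and a reaction energy of 0.5 kcal/mol in electronic energy between the separate, relaxed molecules of the two sides at ωB97X-D/def2-SVP//B3LYP-D3(BJ)/def2-SVP in the gas phase.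

What remains is the shift of the barrier against the geometry's own level, taken in the same order of levels. As for the dispersion term, the calculation shows that at B3LYP-D3(BJ)/def2-SVP, in electronic energy, the D3(BJ) dispersion term lowers the barrier, counted from the reactant at its lowest located minimum, by 2.4 kcal/mol. With the functional kept, going from B3LYP-D3(BJ)/def2-SVP to B3LYP-D3(BJ)/def2-TZVP//B3LYP-D3(BJ)/def2-SVP, in electronic energy in the gas phase, moves the barrier, counted from the reactant at its lowest located minimum, by 0.1 kcal/mol, which counts as about the same. According to the calculation, going from B3LYP-D3(BJ)/def2-SVP to ωB97M-V/def2-TZVP//B3LYP-D3(BJ)/def2-SVP, in electronic energy in the gas phase, raises the barrier, counted from the reactant at its lowest located minimum, by 6.3 kcal/mol. In the same way, going from B3LYP-D3(BJ)/def2-SVP to ωB97X-D/6-311+G(d,p)//B3LYP-D3(BJ)/def2-SVP, in electronic energy in the gas phase, raises the barrier, counted from the reactant at its lowest located minimum, by 6.1 kcal/mol. Finally, the calculation shows that going from B3LYP-D3(BJ)/def2-SVP to ωB97X-D/def2-SVP//B3LYP-D3(BJ)/def2-SVP, in electronic energy in the gas phase, raises the barrier, counted from the reactant at its lowest located minimum, by 6.3 kcal/mol.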